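The forecaster's first thought on seeing `Clc1ccc([C:4]#[N+:7][S-:6])cc1.CCO[C:3]#[CH:2]>>CCO[c:3]1[c:4](-c2ccc(Cl)cc2)[n:7][s:6][cH:2]1` went to the ethoxy group on C3. The step drawn here, read from left to right, is a 1,3-dipolar cycloaddition of a nitrile sulfide to an alkyne. Partner A is `[S-:6][N+:7]#[C:4]c1ccc(Cl)cc1`, which bears C4, S6 and N7, and partner B is `[CH:2]#[C:3]OCC`, which bears C2 and C3.

Before anything is asked of a calculation, the drawing has to be read with care. C3 and C2 are joined by a triple bond, with the ethoxy group on C3 and a hydrogen on C2. In partner A, C4 carries the chlorophenyl group and is triply bonded to N7, and N7 is bonded to S6, with a formal positive charge on N7 and a formal negative charge on S6. Two new bonds must form, C4-C3 and S6-C2. The product `CCOc1csnc1-c1ccc(Cl)cc1` holds a five-membered ring.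

The forecaster reasoned that the ethoxy group would push electron density through the alkyne onto C2. The forecaster expected the dominant interaction to be donation from C2 into the sulfur end of the dipole. The forecaster judged that the chlorophenyl group would keep the accepting orbital of the dipole low. From these the forecaster concluded that S6-C2 should be the more advanced of the two forming bonds at the transition state, and that C4-C3 should be somewhat longer. The forecaster expected a barrier below that of a plain alkyne, since it thought the dipole reactive and the alkyne activated by the ether oxygen. The forecaster reasoned that a strongly downhill reaction should place the saddle point early, with both forming bonds still long.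

Four things now have to be checked, each with its own number: the height of the barrier, the length of each forming bond at the saddle point, and the place of that saddle point on the path. The height comes first, and its convention has to be fixed before anything else. What follows is electronic energy at ωB97M-V/def2-TZVP on geometries from B3LYP-D3(BJ)/def2-SVP in the gas phase wherever nothing else is named, with each barrier counted from the separated molecules. Does the height depend on the method? On the geometries optimised at B3LYP-D3(BJ)/def2-SVP, the saddle point's and those of the minima on both sides, the barrier in electronic energy above the separated molecules in the gas phase comes to 8.0 kcal/mol at B3LYP-D3(BJ)/def2-SVP, 15.1 kcal/mol at B3LYP/6-31G(d), 10.8 kcal/mol at B3LYP-D3(BJ)/def2-TZVP, 11.6 kcal/mol at ωB97X-D/def2-SVP and 12.1 kcal/mol at ωB97M-V/def2-TZVP. The blind forecast of 13.0 kcal/mol for the barrier in electronic energy above the separated molecules at ωB97M-V/def2-TZVP//B3LYP-D3(BJ)/def2-SVP in the gas phase came out 0.9 kcal/mol too high, which counts as a hit.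

What is that height made of? It can be split by bending each partner into its saddle-point shape and then letting the two bent partners interact. The 13.4 kcal/mol of electronic energy to distort partner A, the 9.2 kcal/mol of electronic energy to distort partner B and the electronic interaction energy of -14.6 kcal/mol between them add up to the barrier of 8.0 kcal/mol in electronic energy above the separated molecules at B3LYP-D3(BJ)/def2-SVP in the gas phase. Which frontier orbitals stand closest in energy? The gap from the HOMO of partner B to the LUMO of partner A at B3LYP-D3(BJ)/def2-SVP, 4.4 eV, is smaller than the gap from the HOMO of partner A to the LUMO of partner B at B3LYP-D3(BJ)/def2-SVP, 7.2 eV. And what lies between the two ends of the step? The step carries a reaction energy in electronic energy between the separate, relaxed molecules of the two sides at ωB97M-V/def2-TZVP//B3LYP-D3(BJ)/def2-SVP in the gas phase that comes to -91.8 kcal/mol.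

The next question concerns shape, and for that the geometry has to be read directly. The optimised saddle point has C4-C3 at 2.30 Å at the transition state. On this distance, the forecast of 2.45 Å for C4-C3 came out 0.15 Å too long, which counts as a hit. The other forming bond appears as S6-C2 at 2.74 Å. The forecast of 2.35 Å for S6-C2 came out 0.39 Å too short. For a yardstick, the calculation has C4-C3 at 1.45 Å at the product end of the path and S6-C2 at 1.72 Å.

What measure puts two different bonds on one scale? Bond orders can serve. The charges are IAO charges and the bond orders are of Wiberg's kind, in the IAO basis, at B3LYP-D3(BJ)/def2-SVP. The saddle point shows C4-C3 with a bond order of 0.22 at the transition state and S6-C2 with a bond order of 0.23. The two old multiple bonds appear as C4-N7 with a bond order of 2.15 and C3-C2 with a bond order of 2.49. How much charge has moved between the partners by then? Partner A has given up 0.06 e of charge at the transition state, and partner B has taken up 0.06 e of charge at the transition state. By this measure, the forecaster's guess that donation from the alkyne into the dipole would dominate does not hold, though the orbital gaps fit it. How many stages does the path have? Along the path the bonds change in one stage. At the transition state, S6-C2 and C4-C3 are about equally far along, with a synchronicity of 0.99 at the transition state.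

Last comes the place of the saddle point on the path. C4-C3 stands at 19% of its change in bond order at the transition state, and S6-C2 stands at 20% of its change in bond order. The blind forecast that the transition state would be early holds: this is an early transition state.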